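In `Br[c:9]1[cH:2][cH:4]o[cH:8]1` the bromine sits on C9, next to the ring carbon C8, which is bonded to the ring oxygen; C4, the other carbon bonded to that oxygen, has the unsubstituted C2 as its neighbour. In `CS(=O)(=O)/[CH:6]=[CH:7]/C` the methylsulfonyl group stands on C6 and a methyl group on C7, the two ends of the double bond. The product `CS(=O)(=O)[C@H:6]1[C@H:8]2O[C@H:4]([CH:2]=[C:9]2Br)[C@@H:7]1C` joins the two molecules. C4-C7 forms and C8-C6 forms. C4-C2 drops to a single bond, C9-C8 drops to a single bond, C7-C6 drops to a single bond, and C2-C9 rises to a double bond. At the transition state the reacting atoms form a ring of six atoms, and its shape is exo. How high is this saddle point, and how does the answer depend on the kind of energy and on the level at which it is quoted? A convention comes before any energy: the level is ωB97M-V/def2-TZVP//B3LYP-D3(BJ)/def2-SVP in the gas phase and the energies are given in electronic energy, unless something else is named; a barrier is counted from the separated molecules. Under that convention the calculation gives a barrier of 18.7 kcal/mol in electronic energy above the separated molecules at ωB97M-V/def2-TZVP//B3LYP-D3(BJ)/def2-SVP in the gas phase. Zero-point energy is the vibrational energy that a molecule keeps even in its lowest vibrational state. With this term included, the same saddle point has a barrier of 20.2 kcal/mol in electronic energy with zero-point energy above the separated molecules at ωB97M-V/def2-TZVP//B3LYP-D3(BJ)/def2-SVP in the gas phase. The thermal terms lead on to a barrier of 19.5 kcal/mol in enthalpy above the separated molecules at ωB97M-V/def2-TZVP//B3LYP-D3(BJ)/def2-SVP in the gas phase. Next in the series stands a barrier of 33.8 kcal/mol in free energy (harmonic, 1 atm) above the separated molecules at ωB97M-V/def2-TZVP//B3LYP-D3(BJ)/def2-SVP in the gas phase. What does the treatment of the low modes change? The computed value is then a barrier of 34.6 kcal/mol in free energy (low modes after Grimme, 1 atm) above the separated molecules at ωB97M-V/def2-TZVP//B3LYP-D3(BJ)/def2-SVP in the gas phase. The levels of theory come next, all on the same geometries: on the geometries optimised at B3LYP-D3(BJ)/def2-SVP, the saddle point's and those of the minima on both sides, the barrier in electronic energy above the separated molecules in the gas phase comes to 13.3 kcal/mol at B3LYP-D3(BJ)/def2-SVP, 14.2 kcal/mol at B3LYP-D3(BJ)/6-31G(d), 9.7 kcal/mol at PBE0-D3(BJ)/def2-SVP and 18.7 kcal/mol at ωB97M-V/def2-TZVP. Against the geometry's own level, two shifts are of interest. Set against B3LYP-D3(BJ)/def2-SVP, B3LYP-D3(BJ)/6-31G(d)//B3LYP-D3(BJ)/def2-SVP moves the barrier, counted from the separated molecules, by 0.9 kcal/mol, which counts as about the same, both in electronic energy in the gas phase. Set against B3LYP-D3(BJ)/def2-SVP, PBE0-D3(BJ)/def2-SVP//B3LYP-D3(BJ)/def2-SVP lowers the barrier, counted from the separated molecules, by 3.6 kcal/mol, both in electronic energy in the gas phase. What remains is the standard state of the free energy, and with the other standard state the calculation arrives at a barrier of 31.9 kcal/mol in free energy (harmonic, 1 M) above the separated molecules at ωB97M-V/def2-TZVP//B3LYP-D3(BJ)/def2-SVP in the gas phase.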